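Looking at the two structures, the forecaster pictured one cyclic group transfer, with two hydrogens that would move in opposite directions as the three-membered ring opened.

Let us put both molecules on the board: partner A is `[H]/[N:10]=[CH:5]\[CH3:3]`, which bears C3, C5, H3 and N10, and partner B is `[NH2:11][CH:8]1C[CH2:7]1`, which bears H11, C7, C8 and N11. Partner A has a carbon-nitrogen double bond between C5 and N10, with the methyl carbon C3 on C5. Partner B has an amino group, N11, on C8 of a three-membered ring, and C7 is a ring neighbour of C8. Going round the board, we draw H3 leaving C3 for C7 and H11 leaving N11 for N10, and we cut the ring at C8-C7. Two bonds form, C7-H3 and H11-N10, and three break, C3-H3, N11-H11 and C8-C7. C3-C5 rises to a double bond, C5-N10 drops to a single bond, and C8-N11 rises to a double bond. The reacting atoms form a ring of eight atoms at the transition state. Partner A leaves as a molecule with a carbon-carbon double bond and an amino group on it, and partner B leaves as an open chain with a carbon-nitrogen double bond at its end.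

The forecaster argued that the barrier would have to pay for five bonds changing in one step. It reasoned that a carbon-hydrogen bond would have to be cleaved on what it mistook for a plain methyl group, which is in fact α to the carbon-nitrogen double bond. It thought that the ring carbon-carbon bond would have to break in concert, and that the amino group on C8 would give the ring opening only weak help. The forecaster expected the transfer of H11 between the two nitrogens to be further along than the transfer of H3 between the two carbons, since nitrogen should hand over hydrogen more readily. It guessed a stretched N11-H11 and a C7-H3 still forming, each at a definite length. The forecaster reasoned that the heavy-atom changes would stand somewhat before the midpoint, and that the hydrogen transfers would be well along. The forecaster concluded that the transition state would be central.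

Now we take up the calculation, and we begin with its terms: what follows is electronic energy at ωB97M-V/def2-TZVP on geometries from B3LYP-D3(BJ)/def2-SVP in the gas phase wherever nothing else is named, with each barrier counted from the separated molecules. How high is the climb for this step? The calculation gives a barrier in electronic energy above the separated molecules at ωB97M-V/def2-TZVP//B3LYP-D3(BJ)/def2-SVP in the gas phase that comes to 62.1 kcal/mol. The blind forecast of 48.0 kcal/mol for the barrier in electronic energy above the separated molecules at ωB97M-V/def2-TZVP//B3LYP-D3(BJ)/def2-SVP in the gas phase lies 14.1 kcal/mol under the calculated value.

We go to the saddle point itself, which has a single imaginary frequency of 1470i cm-1. Which atoms carry that motion? Of the stretching of the several forming and breaking bonds in the imaginary mode, C3-H3 makes up 50%, and of the stretching of the several forming and breaking bonds in the imaginary mode, C7-H3 makes up 48%. On the nitrogen side, of the stretching of the several forming and breaking bonds in the imaginary mode, N11-H11 makes up 0%, and of the stretching of the several forming and breaking bonds in the imaginary mode, H11-N10 makes up 1%.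

Now the distances around H3. For C3 we write down a C3-H3 distance of 1.10 Å at the reactant end of the path and then a C3-H3 distance of 1.42 Å at the transition state. For the new bond at C7 we write down a C7-H3 distance of 1.10 Å at the product end of the path and then a C7-H3 distance of 1.49 Å at the transition state. The forecast of 1.45 Å for C7-H3 is 0.04 Å shorter than the calculated value and counts as a hit.

Over to H11. N11 gives us an N11-H11 distance of 1.02 Å at the reactant end of the path and then an N11-H11 distance of 1.05 Å at the transition state. The forecast of 1.25 Å for N11-H11 is 0.20 Å longer than the calculated value. At N10 the board gets an H11-N10 distance of 1.02 Å at the product end of the path and then an H11-N10 distance of 1.84 Å at the transition state. We add the ring bond, with a C8-C7 distance of 1.52 Å at the reactant end of the path and then a C8-C7 distance of 2.17 Å at the transition state.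

For bond orders we fix the terms: bond orders are Wiberg bond orders in the IAO basis and charges are IAO charges, at B3LYP-D3(BJ)/def2-SVP. Around H3 the saddle point shows a C3-H3 bond order of 0.47 at the transition state and a C7-H3 bond order of 0.44. Around H11 it shows an N11-H11 bond order of 0.76 and an H11-N10 bond order of 0.12. The ring bond stands with a C8-C7 bond order of 0.25. Among the remaining heavy-atom bonds we note a C3-C5 bond order of 1.25, a C5-N10 bond order of 1.65 and a C8-N11 bond order of 1.56. For the two hydrogens, along the path C3-H3 and C7-H3 change together, and along the path N11-H11 and H11-N10 change together.

How far has each bond come? Around H3, C3-H3 stands at 50% of its change in bond order at the transition state, and C7-H3 stands at 46% of its change in bond order. Around H11, N11-H11 stands at 15% of its change in bond order, and H11-N10 stands at 9% of its change in bond order. The forecast that the transfer of H11 would be further along than that of H3 does not hold. For the ring bond, C8-C7 stands at 74% of its change in bond order. This bond has come further than the forecaster guessed for the heavy-atom changes, and H11 less far than it guessed for the hydrogen transfers. The step as a whole has a synchronicity of 0.65 at the transition state. We step back from the board: the several forming and breaking bonds have made 39% of their change in bond order on average at the transition state. The blind forecast that the transition state would be central does not hold: the transition state is early.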